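`C[N+:9]([B-:2](F)(F)[CH2:6][C:3](c1cccc(C#N)c1)=[CH2:8])=[CH2:4]`

Both reactions start from the same frame. N9 carries a methyl group, is double-bonded to the methylene carbon C4 and is bound to B2. B2 holds two fluorines and an allyl chain: C6 is joined to C3, and C3 is double-bonded to the end carbon C8. Here is the reaction for the 3-cyanophenyl member, with the reacting atoms labelled: `C[N+:9]([B-:2](F)(F)[CH2:6][C:3](c1cccc(C#N)c1)=[CH2:8])=[CH2:4]>>C[N:9]([B:2](F)F)[CH2:4][CH2:8][C:3](c1cccc(C#N)c1)=[CH2:6]`. The difluoromethyl member starts from `C[N+:9]([B-:2](F)(F)[CH2:6][C:3](C(F)F)=[CH2:8])=[CH2:4]`.

In both, C8-C4 forms in the same step in which C6-B2 breaks. C3-C6 rises to a double bond, C8-C3 drops to a single bond, and N9-C4 drops to a single bond. At the transition state of each member the reacting atoms form a ring of six atoms, a boat.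

The one change is the group on C3, 3-cyanophenyl in one reaction and difluoromethyl in the other. C3 stands right between C8, which gains a bond, and C6, which loses one. What does this swap do to the barrier? And where does it show at the transition state: at the forming bond, at the breaking bond, or at both?

On energies, energies are given in electronic energy at ωB97M-V/def2-TZVP//B3LYP-D3(BJ)/def2-SVP in the gas phase and a barrier is counted from the reactant at its lowest located minimum, unless something else is named. With the swap, from the 3-cyanophenyl member to the difluoromethyl member the barrier in electronic energy above the reactant at its lowest located minimum at ωB97M-V/def2-TZVP//B3LYP-D3(BJ)/def2-SVP in the gas phase goes up by 2.4 kcal/mol, from 18.0 kcal/mol to 20.4 kcal/mol.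

Now the transition states, one bond at a time. The new bond grows from C8, a direct neighbour of C3. C8-C4 at the transition state of the 3-cyanophenyl member, 2.10 Å, is shorter than that bond at the transition state of the difluoromethyl member, 2.14 Å. Bond orders come next, and the bond orders are of Wiberg's kind, in the IAO basis, at B3LYP-D3(BJ)/def2-SVP. The share of its change in bond order that C8-C4 has made at the transition state of the 3-cyanophenyl member, 47%, and that at the transition state of the difluoromethyl member, 42%, are about the same.

The breaking bond sits on C6, the other neighbour of C3. C6-B2 at the transition state of the difluoromethyl member, 1.93 Å, is longer than that bond at the transition state of the 3-cyanophenyl member, 1.86 Å, and the share of its change in bond order that C6-B2 has made at the transition state of the 3-cyanophenyl member, 35%, is smaller than that at the transition state of the difluoromethyl member, 42%.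

How do the two bonds stand against each other in the difluoromethyl member? At the transition state of the difluoromethyl member, C8-C4 and C6-B2 are about equally far along. Where on the path does the saddle point sit? The transition state is central in both members.

At the product end, the reaction energy in electronic energy between the reactant and the product, each at its lowest located minimum at ωB97M-V/def2-TZVP//B3LYP-D3(BJ)/def2-SVP in the gas phase for the difluoromethyl member, -22.1 kcal/mol, is higher than that for the 3-cyanophenyl member, -23.8 kcal/mol.

How far does the gap between the barriers hang on the method? The barrier in electronic energy above the reactant at its lowest located minimum at B3LYP-D3(BJ)/def2-SVP in the gas phase for the 3-cyanophenyl member, 13.6 kcal/mol, is lower than that for the difluoromethyl member, 15.0 kcal/mol.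

Does the C6-B2 distance at the transition state go along with the barrier in this pair?

In this pair the lower barrier in electronic energy above the reactant at its lowest located minimum at ωB97M-V/def2-TZVP//B3LYP-D3(BJ)/def2-SVP in the gas phase goes with the shorter C6-B2 distance at the transition state.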